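`COC(=O)[CH:7]=[N+:2]=[N-:4].C/[N:6]=[CH:5]/CCC#N`

Let us start with the ring of five atoms in which the bonds of this step change at the saddle point: C7, N2, N4, N6 and C5. Here they are in the reaction as drawn: `COC(=O)[CH:7]=[N+:2]=[N-:4].C/[N:6]=[CH:5]/CCC#N>>COC(=O)[C@@H:7]1[N:2]=[N:4][N:6](C)[C@H:5]1CCC#N`. What are the molecules? On the left stands the diazo compound `COC(=O)C=[N+]=[N-]`, and beside it the imine `C/N=C/CCC#N`. On the right stands the product `COC(=O)[C@@H]1N=NN(C)[C@H]1CCC#N`. As drawn, from left to right, this step is a 1,3-dipolar cycloaddition of a diazo compound to an imine.

Take the diazo compound with me, atom by atom. Its chain of three atoms runs C7, N2, N4. C7 carries one hydrogen and a methyl ester group, and the carbonyl carbon of that ester is bonded directly to C7. N2 bears the positive formal charge and N4 the negative one. Neither of these two nitrogens carries a substituent.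

What about the imine? Its double bond joins C5 and N6. N6 carries a methyl group. C5 carries one hydrogen and a chain of two methylene groups, and that chain ends in a cyano group. You will notice that the cyano group is not on a reacting atom: it stands at the far end of the chain.

Now, which bonds change? Two bonds form, and each links one molecule to the other. C7-C5 forms between the two carbons you have just met. N4-N6 forms between the end nitrogen of the diazo chain and the imine nitrogen. C7-N2 drops to a single bond. C5-N6 drops to a single bond. N2-N4 is drawn as a double bond on both sides of the arrow. No bond in this step breaks outright, and the formal charges on N2 and N4 are gone from the product as drawn.

And what do you hold at the end? The product has a five-membered ring, with N2, N4 and N6 in a row between C7 and C5. The ester group remains on C7, the methyl group on N6, and the cyano-bearing chain on C5. C7 and C5 are now neighbours, each with one hydrogen, and each is a stereocentre in the product as drawn.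

Counted from the complex of the two partners, the energies are electronic, at B3LYP-D3(BJ)/def2-SVP in the gas phase; how far a bond has come is measured by the share made of its change in Wiberg bond order from end to end of the path. 28.2 kcal/mol up to the saddle point, -6.3 kcal/mol from end to end of the path. At the saddle point C7-C5 measures 2.03 Å (bond order 0.49) and N4-N6 measures 2.11 Å (bond order 0.37). At the saddle point the two forming bonds have come 41% of their way on the mean; its class, 53 steps computed alike, has a median of 37%, with eight of ten from 33% to 41%: this step lies at the upper edge of that span, within a point of its end. These steps split at their median reaction energy, -14.6 kcal/mol: the more downhill half has its saddle points at a median of 34%, the other half at 40%: in this class the bonds have come less far at the saddle points of the more downhill steps; this step is of the less downhill half. Three classes computed alike, in the order of their median reaction energies, each with that median and with the median of how far the bonds have come at its saddle points: 239 steps of the kind a loss of carbon dioxide from a dioxazolone to an isocyanate (the Lossen type): -46.1 kcal/mol, 45%; this step's own class, 53 steps: -14.6 kcal/mol, 37%; 385 steps of the kind an azide-tetrazole ring closure: +0.9 kcal/mol, 36%. Of every 100 steps of this step's class 60 have the bond in C7-C5's place further along at the saddle point, 0 the one in N4-N6's place, and in 40 the two are level or no call can be made; in this step C7-C5 is the further along. In this step's class the bonds have come within 4 points of the class's median in eight of ten or more of the steps: so much to allow for on a next step of the class; less far the more downhill that next step is. At the more reliable ωB97M-V/def2-TZVP the median reaction energy for the azide-tetrazole ring closure would be about -5 kcal/mol in place of +0.9 kcal/mol, so over half of the steps counted for it are downhill, not uphill.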